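Start with what you can read straight off the drawing: `C/[CH:8]=[CH:1]/COC/[CH:6]=[CH:4]/[CH:3]=[CH:5]/F>>C[C@@H:8]1[C@H:1]2COC[C@H:6]2[CH:4]=[CH:3][C@H:5]1F`. C5 carries a fluorine and C8 carries a methyl group. C1 and C6 are linked through a carbon, an oxygen and a carbon. What happens to these atoms? As drawn, from left to right, this step is an intramolecular Diels-Alder reaction. C6-C1 forms, and C5-C8 forms. C1-C8 drops to a single bond, C6-C4 drops to a single bond, C3-C5 drops to a single bond, and C4-C3 rises to a double bond. The product has a six-membered carbon ring fused to a five-membered ring that holds the oxygen. The saddle point on this path has a cis ring fusion.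

What would you guess for the climb? From these structures one would expect neither partner to be strongly activated. The forecaster reasoned that the methyl group on C8 should raise the barrier a little. It thought that fluorine on C5 should make the diene slightly less reactive. The forecaster argued that the tether should also cost some energy as the chain folds. The forecaster reasoned that two sigma bonds would replace two pi bonds. It expected the new five-membered ring and the cis fusion to give some energy back, and it expected fluorine on a saturated carbon to help slightly.

So how high is the climb? One convention comes before any number: unless the sentence names something else, read every energy as electronic energy at ωB97M-V/def2-TZVP on geometries from B3LYP-D3(BJ)/def2-SVP in the gas phase and every barrier as measured from the reactant at its lowest located minimum. The calculation finds a barrier of 26.7 kcal/mol above the reactant at its lowest located minimum, in electronic energy at ωB97M-V/def2-TZVP//B3LYP-D3(BJ)/def2-SVP in the gas phase. The blind forecast of 27.0 kcal/mol for the barrier in electronic energy above the reactant at its lowest located minimum at ωB97M-V/def2-TZVP//B3LYP-D3(BJ)/def2-SVP in the gas phase came out 0.3 kcal/mol too high, which counts as a hit.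

Now change the kind of energy, one step at a time. Zero-point energy comes in next, with a barrier of 27.6 kcal/mol above the reactant at its lowest located minimum, in electronic energy with zero-point energy at ωB97M-V/def2-TZVP//B3LYP-D3(BJ)/def2-SVP in the gas phase. Going from electronic energy to electronic energy with zero-point energy at B3LYP-D3(BJ)/def2-SVP in the gas phase moves the barrier, counted from the reactant at its lowest located minimum, by 0.9 kcal/mol: the two values count as about the same. And the enthalpy of activation? It is the heat that the molecule must take up at constant pressure to go from the reactant to the saddle point. Here you have a barrier of 26.2 kcal/mol above the reactant at its lowest located minimum, in enthalpy at ωB97M-V/def2-TZVP//B3LYP-D3(BJ)/def2-SVP in the gas phase. Free energy brings a barrier of 30.9 kcal/mol above the reactant at its lowest located minimum, in free energy (harmonic, 1 atm) at ωB97M-V/def2-TZVP//B3LYP-D3(BJ)/def2-SVP in the gas phase. Grimme's treatment of the low modes gives a barrier of 30.0 kcal/mol above the reactant at its lowest located minimum, in free energy (low modes after Grimme, 1 atm) at ωB97M-V/def2-TZVP//B3LYP-D3(BJ)/def2-SVP in the gas phase. Change the standard state and you read a barrier of 30.9 kcal/mol above the reactant at its lowest located minimum, in free energy (harmonic, 1 M) at ωB97M-V/def2-TZVP//B3LYP-D3(BJ)/def2-SVP in the gas phase. With the low modes treated after Grimme, that standard state yields a barrier of 30.0 kcal/mol above the reactant at its lowest located minimum, in free energy (low modes after Grimme, 1 M) at ωB97M-V/def2-TZVP//B3LYP-D3(BJ)/def2-SVP in the gas phase.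

What if you keep the geometries and change the level? The barrier in electronic energy above the reactant at its lowest located minimum in the gas phase, always with the saddle point and the minima on both sides as optimised at B3LYP-D3(BJ)/def2-SVP, comes to 22.1 kcal/mol at B3LYP-D3(BJ)/def2-SVP, 21.0 kcal/mol at B3LYP-D3(BJ)/6-31G(d), 24.9 kcal/mol at M06-2X/6-311+G(d,p) and 26.7 kcal/mol at ωB97M-V/def2-TZVP. Going from B3LYP-D3(BJ)/def2-SVP to B3LYP-D3(BJ)/6-31G(d)//B3LYP-D3(BJ)/def2-SVP, in electronic energy in the gas phase, lowers the barrier, counted from the reactant at its lowest located minimum, by 1.1 kcal/mol. Going from B3LYP-D3(BJ)/def2-SVP to M06-2X/6-311+G(d,p)//B3LYP-D3(BJ)/def2-SVP, in electronic energy in the gas phase, raises the barrier, counted from the reactant at its lowest located minimum, by 2.8 kcal/mol.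

Where does the step lead? The step ends with a reaction energy that comes to -43.7 kcal/mol between the minima at the two ends of the path, in electronic energy at ωB97M-V/def2-TZVP//B3LYP-D3(BJ)/def2-SVP in the gas phase. The calculation also holds a reaction energy that comes to -39.0 kcal/mol between the minima at the two ends of the path, in electronic energy at B3LYP-D3(BJ)/def2-SVP in the gas phase. The path closes with a reaction energy that comes to -40.9 kcal/mol between the reactant and the product, each at its lowest located minimum, in electronic energy at ωB97M-V/def2-TZVP//B3LYP-D3(BJ)/def2-SVP in the gas phase. The blind forecast of -38.0 kcal/mol for the reaction energy in electronic energy between the reactant and the product, each at its lowest located minimum at ωB97M-V/def2-TZVP//B3LYP-D3(BJ)/def2-SVP in the gas phase came out 2.9 kcal/mol too high.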